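B: How high is the barrier of this step, `[O:7]=[CH:5]c1c2nc(-c3c4ccccc4ccc3)oc2ccc1O.CC1S[C:3]N(C=1C)C.CO>>c1(c(C)[n+]([c:3]([C@H:5]([O-:7])c2c3c(ccc2O)oc(n3)-c2cccc3ccccc32)s1)C)C.CO`?

A: The drawing shows an addition of an N-heterocyclic carbene to an aldehyde, with methanol beside the oxygen.

B: Read me the structures. What has to change?

A: C5-C3 forms. C3 is the carbon of the trimethylthiazolylidene that carries two ring bonds, one to sulfur and one to nitrogen. C5 is the aldehyde carbon of the substrate. O7-C5 becomes single, and in the product O7 bears a negative charge and the ring nitrogen a positive one.

B: What stands next to C5?

A: Its ring carbon sits between a carbon with a hydroxyl group and a fusion carbon that bears the nitrogen of the oxazole ring. The naphthyl group is on the oxazole ring. The methanol appears on both sides, and as drawn its bonds stay as they are.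

B: How close do C3 and C5 come at the saddle point, and what remains of the carbonyl there?

A: For both, bond orders are Wiberg values, by GFN2-xTB. The optimised structure shows C5-C3 measuring 2.17 Å at the saddle and C5-C3 with a bond order of 0.31.

B: And the aldehyde carbon-oxygen bond in that same structure?

A: It shows O7-C5 with a bond order of 1.54.

B: What does the product offer for comparison?

A: The calculation places C5-C3 at 1.52 Å at the product end.

B: Now the height.

A: Values are gas-phase free energy (298 K and 1 atm, Grimme's treatment of low modes), counted from the minimum on the reactant side; in that minimum the molecules lie together as one complex. Energies and structures were produced by OrbMol v2, a neural network potential. The potential stands in for ωB97M-V with def2-TZVPD. A small network trained on related steps at the potential's target DFT level corrected each electronic energy. This step has a barrier of 5.2 kcal/mol. The barrier is counted from one conformer and arrangement of the partners, and a lower one may exist.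

B: And where does the step finish?

A: The calculation reports a reaction energy that comes to -9.7 kcal/mol between the minima at either end, with the products still together as one complex. A hydrogen bond that is not drawn joins a hydroxyl hydrogen to O7 at all three points. A hydrogen bond that is not drawn joins a hydroxyl hydrogen of the methanol to O7 at all three points. Thermal terms stem from the uncorrected potential.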